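Groups on the reacting atoms, straight from the drawing of `CC/[N:1]=[C:8](\C)[N:6](COC)[C:5](C)=O>>CC[N:1](/[C:8](C)=[N:6]/COC)[C:5](C)=O`: N1 carries an ethyl group and a double bond to C8, C8 carries a methyl group, and N6 carries a methoxymethyl group and an acetyl group whose carbonyl carbon is C5. As drawn, from left to right, this step is a 1,3-shift of an acyl group between the two nitrogens of an amidine. The reacting atoms make an open chain, N1, C8, N6, C5, with the acetyl carbon at one end and the ethyl-bearing nitrogen at the other. Neighbours count in the reactant: N6 has three carbons on it, namely C8, C5 and the methylene carbon of the methoxymethyl group, and N1 has two, namely C8 and the methylene carbon of the ethyl group. Drawn changes at the acetyl carbon: C5-N1 forms and C5-N6 breaks. Inside the amidine, N6-C8 rises to a double bond and C8-N1 drops to a single bond. The product `CC[N:1]([C:5](C)=O)/[C:8](C)=[N:6]/COC` has three carbons on N1, the ethyl methylene, C5 and C8, and two on N6, C8 and the methoxymethyl methylene. The geometries come from B3LYP-D3(BJ)/def2-SVP; the barriers, electronic energies in the gas phase, count from the reactant at its lowest located minimum. This step's barrier reads 35.6 kcal/mol at M06-2X/def2-TZVP and 33.3 kcal/mol at ωB97M-V/def2-TZVP, a move by -2.3 kcal/mol. For that change the class's median is -1.8 kcal/mol over 76 steps computed alike; eight of ten lie between -2.2 kcal/mol and -1.3 kcal/mol; this step lies under the lower end of that span. For a next step of this class computed alike: add the class's median to the barrier at M06-2X/def2-TZVP and allow for 0.5 kcal/mol: in eight of ten or more of these steps the sum lay that near the barrier at ωB97M-V/def2-TZVP. This step's own barriers, 35.6 kcal/mol at M06-2X/def2-TZVP and 33.3 kcal/mol at ωB97M-V/def2-TZVP, differ by 2.3 kcal/mol; adding the median gives 33.8 kcal/mol and leaves 0.5 kcal/mol: within the allowance; the allowance is the longer of the span's two sides from the median, so a step beyond the end nearer the median can still lie within the allowance. This step belongs to the 76 steps counted.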